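`CC(C)C[c:11]1[n:9][n:2][cH:10][n:5][n:4]1.C[C:3]#[CH:1]`

An isobutyl group sits on C11 of `CC(C)C[c:11]1[n:9][n:2][cH:10][n:5][n:4]1`, and C10, across the ring from it, carries a hydrogen. The ring has six atoms, four of them nitrogen. The partner is `[CH:1]#[C:3]C`, with a hydrogen on C1 and a methyl group on C3. The reaction as drawn is `CC(C)C[c:11]1[n:9][n:2][cH:10][n:5][n:4]1.C[C:3]#[CH:1]>>CC(C)C[C@@:11]12[N:9]=[N:2][C@@H:10]([N:5]=[N:4]1)[C:3](C)=[CH:1]2`. Two bonds form, C11-C1 and C10-C3. In the product, C11 and C10 are bridged by C1 and C3 and by two pairs of nitrogens, C1-C3 drops from a triple to a double bond, and N4-N5 and N9-N2 each rise to a double bond.

The other member has bromine in place of the isobutyl group: `Br[c:11]1[n:9][n:2][cH:10][n:5][n:4]1`. The changed group stands directly on C11, an atom that gains a bond.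

From the structures one would expect this group to matter to the barrier. The forecaster reasoned that bromine would pull the ring's accepting orbital down and strengthen its interaction with the filled orbital of the alkyne. The forecaster thought that an isobutyl group would mildly raise the ring's orbitals and slightly slow the reaction. The forecaster judged that its branched chain would add a small cost near C11-C1. The forecaster concluded that the bromo member should have the lower barrier. The forecaster also judged that one swap of this kind would shift the barrier moderately.

Unless the sentence names something else, read every energy as electronic energy at ωB97M-V/def2-TZVP on geometries from B3LYP-D3(BJ)/def2-SVP in the gas phase and every barrier as measured from the separated molecules. The blind forecast that the bromo member would have the lower barrier holds: the barrier in electronic energy above the separated molecules at ωB97M-V/def2-TZVP//B3LYP-D3(BJ)/def2-SVP in the gas phase for the isobutyl member, 18.1 kcal/mol, is higher than that for the bromo member, 17.0 kcal/mol. On the size of the gap, the blind forecast of 2.5 kcal/mol for the gap by which the bromo member would lie below the other, both barriers taken in electronic energy above the separated molecules at ωB97M-V/def2-TZVP//B3LYP-D3(BJ)/def2-SVP in the gas phase, came out 1.4 kcal/mol too large, which counts as a hit. Stated from one member to the other, the barrier in electronic energy above the separated molecules at ωB97M-V/def2-TZVP//B3LYP-D3(BJ)/def2-SVP in the gas phase of the isobutyl member lies 1.1 kcal/mol above that of the bromo member.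

Now to the transition state of each member, starting with the two new bonds. The charges are IAO charges and the bond orders are of Wiberg's kind, in the IAO basis, at B3LYP-D3(BJ)/def2-SVP. At the transition state of the bromo member, C11-C1 and C10-C3 are about equally far along, and C11-C1 and C10-C3 are about equally far along at the transition state of the isobutyl member. As for the position along the path, the transition state is early in both members. The two members are about the same in the share of its change in bond order that C11-C1 has made, the share of its change in bond order that C10-C3 has made, the charge on C10, the charge on C1 and the charge on C3, all at the transition state.

The carbon that carries the changed group is the next place to look. Turning to C11, the charge on C11 at the transition state of the bromo member, 0.11 e, is more negative than that at the transition state of the isobutyl member, 0.20 e.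

As for where the step ends, the reaction energy in electronic energy between the separate, relaxed molecules of the two sides at ωB97M-V/def2-TZVP//B3LYP-D3(BJ)/def2-SVP in the gas phase for the isobutyl member, -37.3 kcal/mol, is higher than that for the bromo member, -40.0 kcal/mol. For a second look at the barriers, the barrier in electronic energy above the separated molecules at B3LYP-D3(BJ)/def2-SVP in the gas phase for the bromo member, 13.5 kcal/mol, and that for the isobutyl member, 14.1 kcal/mol, are about the same.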